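What can be trusted before any number arrives? Only what is drawn. The cyanomethyl member is `C/[N+:2]([CH2-:9])=[CH:7]/C.C/[CH:8]=[CH:3]/CC#N>>C[N:2]1[CH2:9][C@@H:3](CC#N)[C@H:8](C)[C@@H:7]1C`. The trifluoromethoxy member keeps the same partner, `[CH2-:9]/[N+:2](C)=[CH:7]\C`, and takes the alkene `C/[CH:8]=[CH:3]/OC(F)(F)F`. In both, C7 and C8 each carry a methyl group, N2 carries one as well, and C9 is a bare methylene end. Two bonds form, C7-C8 and C9-C3, so a ring of five atoms closes.

The one change sits directly on C3, an atom that gains a bond. In one member C3 bears a methylene carbon with the cyano group one atom further out. In the other, C3 bears an oxygen that leads on to the trifluoromethyl group.

What should such a swap do to the barrier? The forecaster reasoned that the cyano group would pull only mildly on C3 through the methylene carbon. It expected the oxygen lone pair to push density onto C3 (probably a mistake, since in an enol ether that density goes to the far carbon, here C8) and make attack by C9 less favorable. The forecaster thought the trifluoromethyl group would offset this only partly. The forecaster concluded that the cyanomethyl alkene should react more readily and that the trifluoromethoxy alkene would trail it by a definite gap.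

The setting, unless another is named: electronic energy, ωB97M-V/def2-TZVP//B3LYP-D3(BJ)/def2-SVP, the gas phase, with a barrier measured from the separated molecules. On the ordering of the two members, the blind forecast that the cyanomethyl member would have the lower barrier does not hold: the barrier in electronic energy above the separated molecules at ωB97M-V/def2-TZVP//B3LYP-D3(BJ)/def2-SVP in the gas phase for the trifluoromethoxy member, 2.4 kcal/mol, is lower than that for the cyanomethyl member, 4.5 kcal/mol. The blind forecast of 2.5 kcal/mol for the gap by which the cyanomethyl member would lie below the other, both barriers taken in electronic energy above the separated molecules at ωB97M-V/def2-TZVP//B3LYP-D3(BJ)/def2-SVP in the gas phase, came out 4.6 kcal/mol too large. How far apart do the two barriers stand? The barrier in electronic energy above the separated molecules at ωB97M-V/def2-TZVP//B3LYP-D3(BJ)/def2-SVP in the gas phase of the cyanomethyl member lies 2.1 kcal/mol above that of the trifluoromethoxy member.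

A barrier alone leaves the structures unexamined. The group stands on C3. The next bond to ask about is C9-C3, the one that forms there. How long is it at each saddle point? C9-C3 at the transition state of the cyanomethyl member, 2.47 Å, is longer than that bond at the transition state of the trifluoromethoxy member, 2.38 Å. And C7-C8, at the carbon with the methyl group? C7-C8 at the transition state of the trifluoromethoxy member, 2.53 Å, is longer than that bond at the transition state of the cyanomethyl member, 2.48 Å.

Now compare the two forming bonds inside each structure. In one saddle point, C7-C8 at the transition state of the cyanomethyl member, 2.48 Å, and C9-C3, 2.47 Å, are about the same. In the other, C7-C8 at the transition state of the trifluoromethoxy member, 2.53 Å, is longer than C9-C3, 2.38 Å.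

Lengths alone leave a question open. By bond order is meant the Wiberg bond order in the IAO basis, at B3LYP-D3(BJ)/def2-SVP. What share of its change has each forming bond made? At the transition state of the cyanomethyl member, C7-C8 and C9-C3 are about equally far along, and C9-C3 and C7-C8 are about equally far along at the transition state of the trifluoromethoxy member. Across the pair, the two members are about the same in the share of its change in bond order that C7-C8 has made and the share of its change in bond order that C9-C3 has made, all at the transition state. Where on the path do these saddle points stand? The transition state is early in both members.

And where does the step end? The reaction energy in electronic energy between the separate, relaxed molecules of the two sides at ωB97M-V/def2-TZVP//B3LYP-D3(BJ)/def2-SVP in the gas phase for the cyanomethyl member, -69.7 kcal/mol, is higher than that for the trifluoromethoxy member, -73.1 kcal/mol. Does the order of the two barriers hang on the method? The barrier in electronic energy above the separated molecules at B3LYP-D3(BJ)/def2-SVP in the gas phase for the trifluoromethoxy member, -1.0 kcal/mol, is lower than that for the cyanomethyl member, 0.7 kcal/mol.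

Does the barrier go along with the C9-C3 distance at the transition state?

In this pair the lower barrier in electronic energy above the separated molecules at ωB97M-V/def2-TZVP//B3LYP-D3(BJ)/def2-SVP in the gas phase goes with the shorter C9-C3 distance at the transition state.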